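The bonds to be made and changed can be read from the atom labels of `[CH2:3]=[CH:6][CH:5]=[CH2:7].CO[C:2]1=[CH:9]CCC1=O>>CO[C@:2]12C(=O)CC[C@H:9]1[CH2:7][CH:5]=[CH:6][CH2:3]2`. The step drawn here, read from left to right, is a Diels-Alder reaction.

Two new bonds have to be made: C3-C2 and C7-C9. Each joins an end carbon of the open chain to a carbon of the ring double bond. No bond breaks outright, and four others change order. C3-C6 drops to a single bond, C5-C7 drops to a single bond and C2-C9 drops to a single bond, while C6-C5 rises to a double bond.

The open-chain partner is butadiene, `[CH2:3]=[CH:6][CH:5]=[CH2:7]`, with methylene ends at C3 and C7 and one hydrogen on each of the inner carbons C6 and C5. Nothing but hydrogen stands on this chain. The cyclic partner, `CO[C:2]1=[CH:9]CCC1=O`, is a cyclopentenone with a methoxy group. Its ring double bond runs from C2 to C9. C2 holds the methoxy oxygen and is bonded directly to the ketone carbon. C9 carries one hydrogen, and two methylene groups lead from it round to the ketone carbon. C2 carries no hydrogen.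

The transition state has the reacting atoms C2, C3, C6, C5, C7 and C9 in a ring of six atoms, and it is exo.

The new ring of six carbons in `CO[C@@:2]12[CH2:3][CH:6]=[CH:5][CH2:7][C@@H:9]1CCC2=O` shares the C2-C9 bond with the five-membered ketone ring, and its one double bond lies between C6 and C5. C2 now bears the methoxy group, the ketone carbon, C9 and C3. C9 bears a hydrogen, a ring methylene, C2 and C7. Both are stereocentres as drawn.

Barriers from the separated molecules, in electronic energy, in the gas phase, on geometries optimised at B3LYP-D3(BJ)/def2-SVP. From B3LYP-D3(BJ)/def2-SVP to ωB97M-V/def2-TZVP this step's barrier goes from 13.0 kcal/mol to 21.7 kcal/mol: by +8.7 kcal/mol. Among the 3,831 steps of its class computed alike the median move is +6.7 kcal/mol; between +4.2 kcal/mol and +8.0 kcal/mol lie eight of ten: this step lies over the upper end of that span. What to allow for on a next step of this class computed alike: 2.5 kcal/mol around the barrier at B3LYP-D3(BJ)/def2-SVP with the class's median added, as in eight of ten or more of these steps. Held against this step: the sum, 19.7 kcal/mol, lies 2.0 kcal/mol from the barrier at ωB97M-V/def2-TZVP, 21.7 kcal/mol: inside the allowance.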